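How far can one get with this step from the structures alone: `C[Si](C)(C)[N:8]=[N+:2]=[N-:5].Brc1ccc([C:6]#[CH:9])cc1>>C[Si](C)(C)[n:8]1[n:2][n:5][c:6](-c2ccc(Br)cc2)[cH:9]1`?

The forecaster thought that the three nitrogens and the two carbons would close a five-membered ring in a single event. As drawn, from left to right, this step is a 1,3-dipolar cycloaddition of an azide to an alkyne. Partner A is `C[Si](C)(C)[N:8]=[N+:2]=[N-:5]`, which bears N2, N5 and N8, and partner B is `[CH:9]#[C:6]c1ccc(Br)cc1`, which bears C6 and C9. As drawn, N8 carries the trimethylsilyl group, C6 carries the para-bromophenyl ring and C9 carries a hydrogen. Two bonds form, N8-C9 and N5-C6, and N2 stays between N8 and N5 in the new ring.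

Let us take the energy cost next. The forecaster reasoned that no bond would break outright, so the barrier would come from bending the linear azide and the linear alkyne toward the ring. It also expected the lost pi system of the alkyne to count toward that cost. The forecaster judged that the silyl group and the aryl ring would change that cost only slightly. The forecaster inferred its barrier figure from that cost, counted from the complex of the two partners.

The lengths come from a similar look at each end. The forecaster mistook N5 for the more nucleophilic end, which in an azide is the substituted nitrogen, here N8. The forecaster reasoned that C6 would still be hard to reach because it would have to give up part of its conjugation with the aryl ring, and N5-C6 should stay the longer bond. The forecaster expected N8-C9 to be the shorter bond because the unsubstituted C9 would be easier to reach. Both distances should sit between a full single bond and van der Waals contact. The forecaster concluded that the transition state would be central.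

Now the calculation. The setting, unless another is named: free energy (harmonic, 1 M), ωB97M-V/def2-TZVP//B3LYP-D3(BJ)/def2-SVP, the gas phase, with a barrier measured from the complex of the two partners. The path has a single stage. The calculation gives a barrier that comes to 28.6 kcal/mol in free energy (harmonic, 1 M) above the complex of the two partners at ωB97M-V/def2-TZVP//B3LYP-D3(BJ)/def2-SVP in the gas phase. The blind forecast of 27.5 kcal/mol for the barrier in free energy (harmonic, 1 M) above the complex of the two partners at ωB97M-V/def2-TZVP//B3LYP-D3(BJ)/def2-SVP in the gas phase proved 1.1 kcal/mol too low, which counts as a hit. The far end of the path comes with a -56.2 kcal/mol reaction energy in free energy (harmonic, 1 M) between the minima at the two ends of the path at ωB97M-V/def2-TZVP//B3LYP-D3(BJ)/def2-SVP in the gas phase.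

Turn now to the saddle point. The optimised structure has an N8-C9 distance of 2.12 Å at the transition state. The forecast of 2.17 Å for N8-C9 proved 0.05 Å too long, which counts as a hit. Across the ring stands an N5-C6 distance of 2.23 Å. The forecast of 2.31 Å for N5-C6 proved 0.08 Å too long, which counts as a hit. N5-C6 at the transition state, 2.23 Å, is longer than N8-C9, 2.12 Å. For comparison, the finished ring has an N8-C9 distance of 1.36 Å at the product end of the path and an N5-C6 distance of 1.37 Å.

What about the electrons passing between the two partners? Partner A offers the HOMO of partner A at -7.1 eV at B3LYP-D3(BJ)/def2-SVP and the LUMO of partner A at 0.0 eV at B3LYP-D3(BJ)/def2-SVP. Partner B offers the HOMO of partner B at -6.5 eV at B3LYP-D3(BJ)/def2-SVP and the LUMO of partner B at -1.4 eV at B3LYP-D3(BJ)/def2-SVP. The gap from the HOMO of partner B to the LUMO of partner A at B3LYP-D3(BJ)/def2-SVP, 6.5 eV, is larger than the gap from the HOMO of partner A to the LUMO of partner B at B3LYP-D3(BJ)/def2-SVP, 5.7 eV. The bond orders are of Wiberg's kind, in the IAO basis and the charges are IAO charges, at B3LYP-D3(BJ)/def2-SVP. Partner A has given up 0.04 e of charge at the transition state, and partner B has taken up 0.04 e of charge at the transition state.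

Last come the bonds themselves. The two new contacts show N8-C9 with a bond order of 0.32 at the transition state and N5-C6 with a bond order of 0.29. The bonds of the partners stand at N8-N2 with a bond order of 1.49, N2-N5 with a bond order of 2.12 and C9-C6 with a bond order of 2.47. N8-C9 has made 25% of its change in bond order, and N5-C6 has made 22% of its change in bond order. On average the two forming bonds stand at 23% of their change in bond order, with a synchronicity of 0.93 at the transition state. At the transition state, N8-C9 and N5-C6 are about equally far along. On the position of the saddle point along the path, the blind forecast that the transition state would be central does not hold: the saddle point is early.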